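`CC[c:2]1o[cH:1][cH:4][cH:7]1.C[N:8]=[O:6]>>CC[C@:2]12O[C@H:1]([CH:4]=[CH:7]1)[N:8](C)[O:6]2`

`CO[c:2]1o[cH:1][cH:4][cH:7]1.C[N:8]=[O:6]>>CO[C@:2]12O[C@H:1]([CH:4]=[CH:7]1)[N:8](C)[O:6]2`

The two reactions drawn here belong to one class: read from left to right, each is a hetero-Diels-Alder reaction of a diene with a heterodienophile.

The single change between the two structures is the group on C2: the ethyl member carries an ethyl group there, joined through carbon, and the methoxy member carries a methoxy group, joined through its oxygen. The rest of the drawing is shared. Each member starts from a furan, a five-membered ring made of C1, C4, C7, C2 and a ring oxygen that stands between C1 and C2. The partner in both is nitrosomethane, with a methyl group on N8 and a double bond between N8 and O6. In both members two new bonds form, C1-N8 and C2-O6. N8-O6 drops to a single bond. Inside the furan ring, C1-C4 drops to a single bond, C7-C2 drops to a single bond, and C4-C7 rises to a double bond. The changed group sits directly on a reacting atom: C2 is one end of the new bond to O6. Each product is a bridged bicycle with C1 and C2 as bridgeheads, linked three ways: through the ring oxygen, through C4 and C7, and through N8 and O6.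

Every barrier below is an electronic energy at B3LYP-D3(BJ)/def2-SVP; a barrier means, for both members, the height above the separated molecules; no lower barrier is named where the two lie within 1.0 kcal/mol; both media use one set of geometries, optimised in the gas phase.

The ethyl member's barrier stands at 11.1 kcal/mol and the methoxy member's at 4.8 kcal/mol in the gas phase; the gap is 6.3 kcal/mol, and the lower barrier is the methoxy member's.

In a conductor-like polarizable continuum model of acetonitrile the barrier is 10.3 kcal/mol for the ethyl member and 5.4 kcal/mol for the methoxy member, a gap of 4.9 kcal/mol with the methoxy member as the lower.

Going from the gas phase to the conductor-like model of acetonitrile, the barrier of the ethyl member moves by -0.8 kcal/mol, that of the methoxy member by +0.6 kcal/mol; taken as the methoxy member's barrier less the ethyl member's, the gap is -6.3 kcal/mol in the gas phase and -4.9 kcal/mol in the conductor-like model of acetonitrile, a move of 1.4 kcal/mol.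

With 501 pairs of 513 reactions of this class counted, a barrier's move has a median size of 0.9 kcal/mol, a gap's move one of 0.6 kcal/mol, and eight of ten gaps move by no more than 1.3 kcal/mol; among the 350 pairs with a called gap in the gas phase the order is the same in the conductor-like model of acetonitrile for 322, the other way round for none and too close to call for 28; the count takes in this pair too.

For a further pair of this class, the gap in the conductor-like model of acetonitrile is usually found within 1.3 kcal/mol of the gap in the gas phase; against a gap's 0.6 kcal/mol, a barrier's own median move is 0.9 kcal/mol: more, but not twice as much; how true the continuum model is lies outside these numbers.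

Here the gap moves by 1.4 kcal/mol, which is beyond the allowance of 1.3 kcal/mol; the methoxy member has the lower barrier in the gas phase and in the conductor-like model of acetonitrile alike: the order holds.

How often such an estimate holds was counted on some computed cases of the class; for further cases it may hold less often.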